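`CO[c:7]1o[cH:4][cH:8][cH:1]1.N#Cc1cccc([CH:5]=[O:2])c1`

State the barrier of the step below at each level of theory, and its shift against the level at which the geometry was found. The ring of atoms in which the bonds change holds six atoms at the saddle point, C4, C8, C1, C7, O2 and C5, in this reaction: `CO[c:7]1o[cH:4][cH:8][cH:1]1.N#Cc1cccc([CH:5]=[O:2])c1>>CO[C@@:7]12O[C@@H:4]([CH:8]=[CH:1]1)[C@H:5](c1cccc(C#N)c1)[O:2]2`. The transition state is exo.

In `CO[c:7]1[cH:1][cH:8][cH:4]o1`, a five-membered ring holds one oxygen, which links C7 and C4; C7 carries the methoxy group, and C1 and C8 complete the ring. In `N#Cc1cccc([CH:5]=[O:2])c1`, the aldehyde carbon C5 is double-bonded to O2 and stands on a benzene ring that also carries a cyano group. As drawn, from left to right, this step is a hetero-Diels-Alder reaction of a diene with a heterodienophile. The four ring carbons C7, C1, C8 and C4 make up the diene, and C5 and O2 make up the heterodienophile. Two bonds form: C4-C5 forms and C7-O2 forms. In the same step C5-O2 drops to a single bond, C4-C8 drops to a single bond, C1-C7 drops to a single bond and C8-C1 rises to a double bond. In `CO[C@:7]12[CH:1]=[CH:8][C@H:4](O1)[C@H:5](c1cccc(C#N)c1)[O:2]2`, C7 and C4 are joined by three bridges: the ring oxygen, the pair C1 and C8, and the pair C5 and O2.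

How high is the saddle point above the separated molecules, what reaction energy stands beside it, and by how much does the barrier shift from level to level? The saddle point and the minima on both sides were optimised at B3LYP-D3(BJ)/def2-SVP, and each other level here is a single point on those structures. Here the level is B3LYP-D3(BJ)/def2-SVP in the gas phase, energies are told in electronic energy and a barrier is measured from the separated molecules, save where something else is named. For the step as drawn, the calculation arrives at a barrier of 13.8 kcal/mol in electronic energy above the separated molecules at B3LYP-D3(BJ)/def2-SVP in the gas phase. Beside it stands a reaction energy of 0.9 kcal/mol in electronic energy between the separate, relaxed molecules of the two sides at B3LYP-D3(BJ)/def2-SVP in the gas phase.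

Two of the other levels share one basis set. The first of these comes to a barrier of 20.4 kcal/mol in electronic energy above the separated molecules at B3LYP/6-31G(d)//B3LYP-D3(BJ)/def2-SVP in the gas phase. With it goes a reaction energy of 6.7 kcal/mol in electronic energy between the separate, relaxed molecules of the two sides at B3LYP/6-31G(d)//B3LYP-D3(BJ)/def2-SVP in the gas phase. What is the shift against the level of the geometry? Set against B3LYP-D3(BJ)/def2-SVP, B3LYP/6-31G(d)//B3LYP-D3(BJ)/def2-SVP raises the barrier, counted from the separated molecules, by 6.6 kcal/mol; both barriers are in electronic energy in the gas phase.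

The second level on that basis set brings a barrier of 12.3 kcal/mol in electronic energy above the separated molecules at B3LYP-D3(BJ)/6-31G(d)//B3LYP-D3(BJ)/def2-SVP in the gas phase. Alongside comes a reaction energy of -1.3 kcal/mol in electronic energy between the separate, relaxed molecules of the two sides at B3LYP-D3(BJ)/6-31G(d)//B3LYP-D3(BJ)/def2-SVP in the gas phase. And the shift here? Set against B3LYP-D3(BJ)/def2-SVP, B3LYP-D3(BJ)/6-31G(d)//B3LYP-D3(BJ)/def2-SVP lowers the barrier, counted from the separated molecules, by 1.5 kcal/mol; both barriers are in electronic energy in the gas phase.

Two levels remain, each with a name and a basis set of its own. One of them yields a barrier of 14.9 kcal/mol in electronic energy above the separated molecules at M06-2X/6-311+G(d,p)//B3LYP-D3(BJ)/def2-SVP in the gas phase. Next to that barrier stands a reaction energy of -3.9 kcal/mol in electronic energy between the separate, relaxed molecules of the two sides at M06-2X/6-311+G(d,p)//B3LYP-D3(BJ)/def2-SVP in the gas phase.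

The remaining level yields a barrier of 17.8 kcal/mol in electronic energy above the separated molecules at ωB97X-D/def2-TZVP//B3LYP-D3(BJ)/def2-SVP in the gas phase. Its partner for the two sides is a reaction energy of 0.2 kcal/mol in electronic energy between the separate, relaxed molecules of the two sides at ωB97X-D/def2-TZVP//B3LYP-D3(BJ)/def2-SVP in the gas phase. How large is the last shift? Set against B3LYP-D3(BJ)/def2-SVP, ωB97X-D/def2-TZVP//B3LYP-D3(BJ)/def2-SVP raises the barrier, counted from the separated molecules, by 4.0 kcal/mol; both barriers are in electronic energy in the gas phase. Outside that comparison, ωB97M-V/def2-TZVP, which benchmarks usually find more accurate, gives this step a barrier of 14.7 kcal/mol and a reaction energy of -4.7 kcal/mol on the same geometries. In electronic energy the step is therefore downhill, not uphill.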